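I have these two small molecules and a saddle point between them: which bonds change, and what correction belongs on the barrier?

Take the groups on the reacting atoms as drawn in `[CH:5]#[N+:8][S-:2].[CH:3]#[CH:1]>>[cH:5]1[n:8][s:2][cH:1][cH:3]1`: each of the three carbons C5, C3 and C1 bears one hydrogen, and hydrogen is the one substituent anywhere in the drawing.

As drawn, from left to right, this step is a 1,3-dipolar cycloaddition of a nitrile sulfide to an alkyne.

Now each molecule in turn. The left-hand molecule, `[CH:5]#[N+:8][S-:2]`, is a chain of three heavy atoms, with C5 at one end, S2 at the other and N8 in the middle. C5 is joined to N8 by a triple bond, and N8 is joined to S2 by a single bond. The formal charges are plus on N8 and minus on S2, and the molecule as a whole is neutral. The two ends of this chain, C5 and S2, are the atoms that take on the new partner.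

The right-hand molecule, `[CH:3]#[CH:1]`, is the alkyne. Its two carbons, C3 and C1, are joined by a triple bond, and each carries its hydrogen. The two ends are alike as drawn, and the labels tell them apart.

Two bonds form. C5-C3 joins the carbon end of the chain to one alkyne carbon, and S2-C1 joins the sulfur end to the other. No bond breaks. Neither C5-N8 nor C3-C1 stays triple: each is now a bond within the ring.

The product, `[cH:3]1[cH:5][n:8][s:2][cH:1]1`, is a five-membered ring, uncharged as drawn. C5, C3 and C1 each keep their hydrogen and now have two ring neighbours, and S2 is bonded to N8 and C1.

Both barriers count from the separated molecules, at B3LYP-D3(BJ)/def2-SVP, with geometries and harmonic frequencies of that level, as ideal gases at 298.15 K and 1 atm each; in this class two molecules meet at the saddle point. Added here are the changes in zero-point energy and thermal enthalpy and the entropy term, which is minus the temperature times the change in entropy. This reaction's barrier: 5.6 kcal/mol in electronic energy, 14.8 kcal/mol in free energy; the correction is +9.2 kcal/mol. The entropy term alone comes to +9.2 kcal/mol: at the saddle point two molecules move as one unit, and free motion has turned into vibration. 337 reactions of the class are counted: their median correction is +12.0 kcal/mol, and four of five run from +10.6 kcal/mol to +13.8 kcal/mol; here it lies under that range. Among these reactions a correction of +12.0 kcal/mol brought the electronic barrier to the one in free energy, within a margin of 1.8 kcal/mol, in at least four cases in five. Here: 5.6 kcal/mol plus 12.0 kcal/mol makes 17.6 kcal/mol, against 14.8 kcal/mol computed: 2.8 kcal/mol apart, outside the margin.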